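Here is the step as drawn, and keep your eye on the labels: `C[Si](C)(C)C[C:9]#[N+:6][N-:3][C:8](C)=[O:2]>>C[Si](C)(C)C[c:9]1[o:2][c:8](C)[n:3][n:6]1`. What sits on the reacting atoms? C9 carries the trimethylsilylmethyl group, and you can see that its neighbour N6 is drawn with a plus sign. N3 is drawn with a minus sign, and then comes C8, which bears a methyl group and the carbonyl oxygen O2. As drawn, from left to right, this step is a ring closure of an N-acyl nitrile imine to a 1,3,4-oxadiazole.

What has to happen? Look at the two ends of the chain: O2 has to reach C9, and C9-O2 forms. The product holds a ring of five atoms. As drawn, no bond breaks. C8-O2 drops to a single bond. N3-C8 rises to a double bond, and C9-N6 drops from a triple to a double bond. So you have some questions to settle. Where does the saddle point lie between the open chain and the ring? What do the two joining atoms carry on the way? And how high is the climb?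

Begin with the distance. The optimised saddle point shows a C9-O2 distance of 2.27 Å at the transition state, against a C9-O2 distance of 1.37 Å at the product end of the path.

Now for the bonds, and here you need the scale: charges are IAO charges and bond orders are Wiberg bond orders in the IAO basis, at B3LYP-D3(BJ)/def2-SVP. How far has the new bond come? The calculation has C9-O2 with a bond order of 0.22 at the transition state, and C9-O2 stands at 17% of its change in bond order. What about its neighbours? Around it stand C8-O2 with a bond order of 1.55, N3-C8 with a bond order of 1.31 and C9-N6 with a bond order of 2.23. Where does that place the saddle point? The saddle point is early. The path runs in one stage.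

What about the two atoms that join? C9 starts with a charge of 0.11 e on C9 at the reactant end of the path and stands at a charge of 0.20 e on C9 at the transition state. For the oxygen, you find a charge of -0.52 e on O2 at the reactant end of the path and then a charge of -0.50 e on O2 at the transition state.

Now the energies. Energies are given in electronic energy at ωB97M-V/def2-TZVP//B3LYP-D3(BJ)/def2-SVP in the gas phase, unless something else is named, and a barrier is counted from the minimum at the reactant end of the path. How high is the climb? The calculation arrives at a barrier of 4.1 kcal/mol in electronic energy above the minimum at the reactant end of the path at ωB97M-V/def2-TZVP//B3LYP-D3(BJ)/def2-SVP in the gas phase. What does a continuum model do to it? Going from the gas phase to the SMD (solvation model based on density) continuum model of acetonitrile at B3LYP-D3(BJ)/def2-SVP, in electronic energy, moves the barrier, counted from the minimum at the reactant end of the path, by 0.7 kcal/mol, which counts as about the same. And where does the step end? The ring closes with a reaction energy in electronic energy between the minima at the two ends of the path at ωB97M-V/def2-TZVP//B3LYP-D3(BJ)/def2-SVP in the gas phase that comes to -36.1 kcal/mol.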